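How far does reasoning from the structures alone get with this step, `C1CC1[C:4]([O:3][CH2:1][CH:8]=[CH2:9])=[S:7]>>C1CC1[C:4](=[O:3])[S:7][CH2:9][CH:8]=[CH2:1]`?

The forecaster reasoned from the two structures that a carbon-sulfur double bond would be traded for a much stronger carbon-oxygen double bond. Let us read the drawing slowly with that thought in mind. On the left, C4 carries the cyclopropyl ring, a double bond to S7 and a single bond to O3. O3 is joined to C1, C1 is joined to C8, and a double bond links C8 to C9, the end of the allyl chain. On the right, S7 holds that chain by its other end: S7-C9 forms and O3-C1 breaks. In the same step C4-O3 rises to a double bond, S7-C4 drops to a single bond, C1-C8 rises to a double bond and C8-C9 drops to a single bond.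

The step drawn here, read from left to right, is a concerted [3,3] rearrangement of an O-allylic thiono compound to the S-allylic thiolo compound.

From that trade the forecaster expected a step that releases a lot of energy, and it concluded that the transition state should be early, closer to the reactant than to the product. The forecaster argued that the thiocarbonyl sulfur should be a good nucleophilic partner and that the single bond from O3 to the allyl group should break readily. It expected the cyclopropyl group on C4 to stay out of the electron flow and still to lower the barrier slightly. The forecaster inferred its barrier from those points. The forecaster expected O3-C1 to be stretched moderately in an early structure. The forecaster thought S7-C9 would still be quite long because sulfur is a large atom.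

Now to the calculation, one item at a time. At the saddle point the six reacting atoms O3, C1, C8, C9, S7 and C4 form a ring, lying roughly as in the boat form of cyclohexane. The optimised structure has a single imaginary frequency of 426i cm-1, and the path runs in one stage.

Take the oxygen end of the ring. The reactant begins with O3-C1 measuring 1.44 Å at the reactant end of the path, and the saddle point has O3-C1 measuring 1.90 Å at the transition state. The forecast of 2.02 Å for O3-C1 is 0.12 Å longer than the calculated value and counts as a hit.

Turn to the sulfur end. The product carries S7-C9 measuring 1.84 Å at the product end of the path. The saddle point has S7-C9 measuring 2.54 Å at the transition state. The forecast of 2.60 Å for S7-C9 is 0.06 Å longer than the calculated value and counts as a hit.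

The look of the transition state is the next question, and for it you need a measure of how far each bond has come. Here, bond orders are Wiberg bond orders in the IAO basis and charges are IAO charges, at B3LYP-D3(BJ)/def2-SVP. The saddle point shows a bond order of 0.43 for O3-C1 at the transition state and a bond order of 0.33 for S7-C9. Around C4 stand a bond order of 1.46 for C4-O3 and a bond order of 1.36 for S7-C4. In the allyl chain stand a bond order of 1.36 for C1-C8 and a bond order of 1.53 for C8-C9. The charge on the oxygen appears as O3 with a charge of -0.29 e at the reactant end of the path and O3 with a charge of -0.38 e at the transition state. For sulfur the pair is S7 with a charge of -0.22 e at the reactant end of the path and S7 with a charge of -0.21 e at the transition state. Now look at the motion across the saddle point. Of the stretching of the two forming and breaking bonds in the imaginary mode, O3-C1 makes up 74%. O3-C1 has made 52% of its change in bond order at the transition state, while S7-C9 has made 34% of its change in bond order. O3-C1 is further along than S7-C9 at the transition state. The two forming and breaking bonds have made 43% of their change in bond order on average at the transition state. The blind forecast that the transition state would be early does not hold: this is a central transition state.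

That leaves the energy of the step, and here the conventions need saying. What follows is electronic energy at ωB97M-V/def2-TZVP on geometries from B3LYP-D3(BJ)/def2-SVP in the gas phase wherever nothing else is named, with each barrier counted from the reactant at its lowest located minimum. Across the whole reaction the calculation arrives at a -13.5 kcal/mol reaction energy in electronic energy between the separate, relaxed molecules of the two sides at ωB97M-V/def2-TZVP//B3LYP-D3(BJ)/def2-SVP in the gas phase. Two continuum media come in next, each through the same model. Going from the gas phase to the SMD (solvation model based on density) continuum model of acetonitrile at B3LYP-D3(BJ)/def2-SVP, in electronic energy, lowers the barrier, counted from the reactant at its lowest located minimum, by 1.1 kcal/mol. Going from the gas phase to the SMD (solvation model based on density) continuum model of toluene at B3LYP-D3(BJ)/def2-SVP, in electronic energy, moves the barrier, counted from the reactant at its lowest located minimum, by 0.7 kcal/mol, which counts as about the same.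

Now the height of the climb itself, method by method: on the geometries optimised at B3LYP-D3(BJ)/def2-SVP, the saddle point's and those of the minima on both sides, the barrier in electronic energy above the reactant at its lowest located minimum in the gas phase comes to 28.0 kcal/mol at B3LYP-D3(BJ)/def2-SVP, 26.7 kcal/mol at B3LYP-D3(BJ)/def2-TZVP, 35.1 kcal/mol at M06-2X/6-31G(d), 29.6 kcal/mol at PBE0-D3(BJ)/def2-TZVP and 33.3 kcal/mol at ωB97M-V/def2-TZVP. The blind forecast of 26.0 kcal/mol for the barrier in electronic energy above the reactant at its lowest located minimum at ωB97M-V/def2-TZVP//B3LYP-D3(BJ)/def2-SVP in the gas phase lies 7.3 kcal/mol under the calculated value.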